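Which bonds have to be made and broken, and between which labelled atoms, in the step `COC(=O)[C:2]1=[CH:7]C[CH:3]=[CH:9]1.C[CH:5]=[O:8]>>COC(=O)[C:2]1=[CH:9][C@@H:3]2C[C@H:7]1[O:8][C@H:5]2C`?

The step drawn here, read from left to right, is a hetero-Diels-Alder reaction of a diene with a heterodienophile.

C3-C5 and C7-O8 are the two bonds to make; neither is present on the left-hand side. No pair of atoms is parted outright. The double bonds C5-O8, C2-C7 and C3-C9 each drop to a single bond, and C9-C2 rises to a double bond.

The diene `COC(=O)[C:2]1=[CH:7]C[CH:3]=[CH:9]1` is a cyclopentadiene ring that carries a methyl ester group on C2, an inner carbon of the diene unit. C7 and C3 are the ends of that unit, each bearing one hydrogen, and a methylene group links them within the ring. The heterodienophile `C[CH:5]=[O:8]` is acetaldehyde: C5 is its carbonyl carbon, with a methyl group and a hydrogen, and O8 is its carbonyl oxygen.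

The right-hand side is one molecule, the bicyclic ether `COC(=O)[C:2]1=[CH:9][C@@H:3]2C[C@H:7]1[O:8][C@H:5]2C`. Its new six-membered ring runs through C3, C5, O8, C7, C2 and C9, and the methylene group spans C3 and C7 as a one-atom bridge. The ester group stands on C2, at one end of the ring's carbon-carbon double bond. C3, C5 and C7 are drawn as defined stereocentres. The transition state of this step is exo, with the methyl group as the reference group, and the reacting atoms form a ring of six atoms there.

A reaction energy here is the product side's energy less the reactant side's, taken between the separate, relaxed molecules of the two sides; energies, geometries and harmonic frequencies alike come from B3LYP-D3(BJ)/def2-SVP, gas phase; in this class two molecules become one. This step has an electronic reaction energy of -9.1 kcal/mol; with zero-point energy it stands at -3.6 kcal/mol: a correction of +5.5 kcal/mol. The correction is a change in zero-point energy, the energy that every vibration keeps even at absolute zero: one molecule made from two has more vibrations than the two had together. Class aside, over 22,029 computed steps in which two molecules become one, none larger than 28 non-hydrogen atoms, the corrections have their median at +4.5 kcal/mol; +3.4 kcal/mol to +5.6 kcal/mol holds four in five; where no class is known, add 4.5 kcal/mol to the electronic reaction energy and keep a margin of 1.1 kcal/mol. That count is mostly of cycloadditions, though, and a whole class of any kind can lie outside its margin. Within the class, over 648 counted steps, the correction has its median at +5.0 kcal/mol; +3.4 kcal/mol to +5.7 kcal/mol holds four of five; the step told here stands inside that range. With the class known, add 5.0 kcal/mol to a further step's electronic reaction energy to get the one with zero-point energy, with a margin of 1.6 kcal/mol, that range's farthest reach from its median; what the margin covers is the correction's spread, not the error of a reaction energy. On this step, by the count of molecules alone, -9.1 kcal/mol plus 4.5 kcal/mol gives -4.6 kcal/mol, 1.0 kcal/mol from the computed -3.6 kcal/mol: inside the count's margin of 1.1 kcal/mol. With the class's median instead, -9.1 kcal/mol plus 5.0 kcal/mol makes -4.1 kcal/mol, 0.5 kcal/mol away from the computed -3.6 kcal/mol, inside the class's margin of 1.6 kcal/mol; the nearer estimate is the class's.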